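`F[C:5]1=[CH:6][CH:1]=[CH:4][C@H:2]1[SiH3:7]>>F[C@:5]1([SiH3:7])[CH:6]=[CH:1][CH:4]=[CH:2]1`

`COC(=O)[C:5]1=[CH:6][CH:1]=[CH:4][C@H:2]1[SiH3:7]>>COC(=O)[C@:5]1([SiH3:7])[CH:6]=[CH:1][CH:4]=[CH:2]1`

Read from left to right, both reactions drawn here are of one class: each is a [1,5]-sigmatropic shift of a silyl group around a cyclopentadiene ring.

The single change between the two structures is the group on C5: a fluorine atom in the fluoro member, and in the methoxycarbonyl member a methyl ester group, bonded to the ring through its carbonyl carbon. Each reactant is a cyclopentadiene, a ring of five carbon atoms with two carbon-carbon double bonds. The saturated ring carbon is C2, which bears one hydrogen and the silyl group with Si7, and whose ring neighbours are C5 and C4. The two double bonds of the reactant are C5-C6 and C1-C4. In both reactions Si7-C5 forms and Si7-C2 breaks. C5-C6 drops to a single bond, and so does C1-C4, while C2-C4 rises to a double bond, and so does C6-C1. The varied group thus sits directly on an atom that gains a bond, and that atom is the ring neighbour of C2, the atom that loses one. Each product is an isomer of its reactant and again a cyclopentadiene. Its saturated ring carbon is C5, which carries the silyl group and the varied group on the same atom, and C2 keeps its hydrogen.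

At 1.0 kcal/mol or less a gap counts as too close to call; electronic energy and the level B3LYP-D3(BJ)/def2-SVP apply to every barrier here; no structure is optimised anew in the solvent model: the geometries are the gas-phase ones; either member's barrier starts from the reactant at its lowest located minimum.

In the gas phase one finds a barrier of 19.8 kcal/mol for the fluoro member and of 16.0 kcal/mol for the methoxycarbonyl member: the methoxycarbonyl member has the lower barrier, by 3.8 kcal/mol.

In a conductor-like polarizable continuum model of acetonitrile the barrier is 19.8 kcal/mol for the fluoro member and 16.5 kcal/mol for the methoxycarbonyl member: the two lie 3.3 kcal/mol apart, and the methoxycarbonyl member has the lower barrier.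

With the change of medium the fluoro member's barrier moves by 0.0 kcal/mol and the methoxycarbonyl member's by +0.5 kcal/mol; with its sign, as the methoxycarbonyl member's barrier less the fluoro member's, the gap reads -3.8 kcal/mol and then -3.3 kcal/mol: a move of 0.5 kcal/mol.

Among 132 counted pairs that 107 reactions of the class form, 0.1 kcal/mol is the median size of a barrier's move and 0.2 kcal/mol that of a gap's; eight of ten gaps move by 0.5 kcal/mol or less; the order that is called in the gas phase, in 98 pairs, stands in the conductor-like model of acetonitrile in 95, is turned round in none and is too close to call in 3; this pair is one of those counted.

Where a further pair of the class comes in, the gap in the gas phase stands for the gap in the conductor-like model of acetonitrile, give or take 0.5 kcal/mol in eight cases of ten; a barrier's own median move, 0.1 kcal/mol, does not exceed a gap's 0.2 kcal/mol; what is counted is what the change of medium does to a pair's gap, not the error of the continuum model.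

For this pair the gap's move is 0.5 kcal/mol: within the 0.5 kcal/mol that covers eight cases of ten; the order of the two holds, with the methoxycarbonyl member the lower in the gas phase as in the conductor-like model of acetonitrile.

How often such an estimate holds was counted on some computed cases of the class; for further cases it may hold less often.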